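`Br[C:3](=[CH2:8])[CH2:7][CH2:6][C:4](Br)=[CH2:2]`

One carbon-carbon bond has to be made and one has to be broken: C8-C2 forms and C7-C6 breaks. The reactant `Br[C:3](=[CH2:8])[CH2:7][CH2:6][C:4](Br)=[CH2:2]` carries two bromoalkene units joined through the methylene pair C7 and C6. C3 bears a bromine atom and is doubly bonded to the terminal methylene C8; C4 bears the other bromine atom and is doubly bonded to the terminal methylene C2. As the two termini join, C8-C3 drops to a single bond and C4-C2 drops to a single bond, while C3-C7 rises to a double bond and C6-C4 rises to a double bond. The product `Br[C:3]([CH2:8][CH2:2][C:4](Br)=[CH2:6])=[CH2:7]` is, once the labels are set aside, the same molecule as the reactant, `C=C(Br)CCC(=C)Br`. At the saddle point the reacting atoms form a ring of six atoms, and the calculation describes its shape as a chair.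

The saddle point and the minima on both sides were optimised at B3LYP-D3(BJ)/def2-SVP; the other levels considered are single points on those geometries. Two questions are open. How high is the barrier of this step? By how much does the number depend on the level that is named with it?

The convention for what comes next needs stating once: the level is B3LYP-D3(BJ)/def2-SVP in the gas phase and the energies are given in electronic energy, unless something else is named; a barrier is counted from the reactant at its lowest located minimum.

The shifts are taken before the barriers themselves, beginning with the level that carries the Pople-type basis set. For this saddle point, set against B3LYP-D3(BJ)/def2-SVP, B3LYP/6-31G(d)//B3LYP-D3(BJ)/def2-SVP moves the barrier, counted from the reactant at its lowest located minimum, by 0.2 kcal/mol, which counts as about the same, both in electronic energy in the gas phase (this shift includes the effect of dropping the dispersion correction). The other level keeps the name of the geometry's own method and exchanges the basis set for the triple-zeta one of the same family. Here, set against B3LYP-D3(BJ)/def2-SVP, B3LYP-D3(BJ)/def2-TZVP//B3LYP-D3(BJ)/def2-SVP raises the barrier, counted from the reactant at its lowest located minimum, by 1.3 kcal/mol, both in electronic energy in the gas phase.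

What these two statements show is confined to these levels and this one saddle point; which number is the right one is left open. With the levels in the same order, the barrier in electronic energy above the reactant at its lowest located minimum in the gas phase, always with the saddle point and the minima on both sides as optimised at B3LYP-D3(BJ)/def2-SVP, comes to 29.2 kcal/mol at B3LYP-D3(BJ)/def2-SVP, 29.4 kcal/mol at B3LYP/6-31G(d) and 30.5 kcal/mol at B3LYP-D3(BJ)/def2-TZVP.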